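Question: for the rearrangement `[H]/[N:3]=[C:9](/OC)[C:6](C)(O)[O:1]C>>CO[C:9]1([O:1]C)[NH:3][C:6]1(C)O`, what does a reader of the bare structures forecast for the transition state and its barrier, and what does the calculation give?

The forecaster pictured a single event in which the methoxy oxygen O1 would slide across to the neighbouring carbon while the nitrogen would close a ring. The drawn structures say this much. In the reactant `[H]/[N:3]=[C:9](/OC)[C:6](C)(O)[O:1]C`, O1 is bonded to C6, which also carries a methyl group and a hydroxyl group. C9 is joined to C6, carries a methoxy group of its own and is doubly bonded to N3. In the product `CO[C:9]1([O:1]C)[NH:3][C:6]1(C)O`, the C6-O1 bond is broken and a new C9-O1 bond is formed. The C6-N3 bond closes a ring of three atoms, and C9-N3 drops to a single bond. The four reacting atoms make up a ring at the transition state.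

The forecaster reasoned that the hydroxyl lone pair on C6 would ease the departure of O1. It thought that C9 should be a poor place for an incoming oxygen, since that carbon already bears two heteroatoms. The forecaster argued that N3 would have to bend sharply to reach C6, and that the small ring should cost energy. The forecaster concluded that the product should lie above the reactant, so that the barrier should be large. The forecaster inferred that the transition state would look like the closed ring and would come late. The forecaster pictured O1 bridging the two carbons, with the departing C6-O1 bond expected to be long already. It thought that the forming C9-O1 contact would be somewhat shorter than the departing one.

Now the geometry of the saddle point. The calculation gives lengths of 2.42 Å for C6-N3 and 1.64 Å for C9-O1 and 2.20 Å for C6-O1 at the transition state. For reference, it gives a C6-O1 distance of 1.40 Å at the reactant end of the path. On the other side it gives a C9-O1 distance of 1.38 Å at the product end of the path and a C6-N3 distance of 1.49 Å. The saddle point has a single imaginary frequency of 402i cm-1, and within that motion C9-O1 makes up 80% of the stretching of the three forming and breaking bonds in the imaginary mode.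

How far has each bond come? A convention is needed here: by bond order is meant the Wiberg bond order in the IAO basis, by charge the IAO charge, at B3LYP-D3(BJ)/def2-SVP. According to the calculation, C6-O1 has covered 82% of the way to its product bond order at the transition state, and C9-O1 has covered 55% of the way to its product bond order. For the ring closure, C6-N3 has covered 16% of the way to its product bond order. The calculation also gives a bond order of 1.43 for C9-N3. Over the whole set, the three forming and breaking bonds have made 51% of their change in bond order on average. As for the sequence, along the path C6-O1 changes before C9-O1, and along the path C6-N3 lags behind C9-O1. On the course of the path, along the path the bonds change in one stage. The charges tell where the electrons sit while O1 is in transit. The calculation gives O1 with a charge of -0.39 e at the reactant end of the path and N3 with a charge of -0.50 e. At the saddle point it gives O1 with a charge of -0.49 e at the transition state and N3 with a charge of -0.65 e.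

The question of height comes next. A convention again: energies are given in electronic energy at M06-2X/def2-TZVP//B3LYP-D3(BJ)/def2-SVP in the gas phase, unless something else is named, and a barrier is counted from the minimum at the reactant end of the path. The calculation gives a barrier of 70.5 kcal/mol in electronic energy above the minimum at the reactant end of the path at M06-2X/def2-TZVP//B3LYP-D3(BJ)/def2-SVP in the gas phase. For the balance of the step it gives a reaction energy of 19.7 kcal/mol in electronic energy between the minima at the two ends of the path at M06-2X/def2-TZVP//B3LYP-D3(BJ)/def2-SVP in the gas phase.

The verdicts come item by item. On the position of the saddle point: the blind forecast that the transition state would be late does not hold: the saddle point is central. On the forming bond to oxygen: the blind forecast of 1.95 Å for C9-O1 at the transition state came out 0.31 Å too long. On the breaking bond to oxygen: the forecast of 2.05 Å for C6-O1 came out 0.15 Å too short, which counts as a hit. On the height: the blind forecast of 48.0 kcal/mol for the barrier in electronic energy above the minimum at the reactant end of the path at M06-2X/def2-TZVP//B3LYP-D3(BJ)/def2-SVP in the gas phase came out 22.5 kcal/mol too low.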